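Notes to self on this one. The drawn structures come first: `CN1CC[C@](C#Cc2cccc(-c3cncc(C(N)=O)n3)c2)([OH:7])C1=O.Cn1cc[n+:3]([C:6](C)=O)c1.CC(C)C(=O)[O-:2]>>CN1CC[C@](C#Cc2cccc(-c3cncc(C(N)=O)n3)c2)([O:7][C:6](C)=O)C1=O.CC(C)C(=O)[OH:2].Cn1cc[n:3]c1`. The substrate carries a five-membered lactam ring with a methyl group on nitrogen. One ring carbon bears the hydroxyl group O7-H7 and an alkyne. The alkyne runs to a benzene ring, which bears a pyrazine ring with a carboxamide. The acetyl methylimidazolium has its acetyl carbon C6 on ring nitrogen N3 and carries a formal positive charge. The isobutyrate carries a formal negative charge on O2. Across the arrow, O7-C6 forms, H7-O2 forms, C6-N3 breaks and O7-H7 breaks. The products are the acetate ester of the tertiary alcohol, isobutyric acid and neutral methylimidazole.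

What happens here is an acyl transfer from an acyl imidazolium ion to an alcohol, with a carboxylate taking the proton.

The forecaster saw the drawings, the bonds that change, the method and what was asked, but no number. The forecaster reasoned that the reactants should lie together in the gas phase as a tightly bound ion pair. It reasoned that this binding should raise the barrier. The forecaster argued that the acyl imidazolium should be a very strong electrophile with an excellent neutral leaving group. It thought the tertiary carbinol oxygen would pay some energy on approach to C6. It reasoned that the adjacent lactam carbonyl and alkyne should make the hydroxyl group more acidic, and that the carboxylate would be the stronger base in the gas phase. The forecaster judged these points against one another to reach a figure for the barrier. The forecaster reasoned that so reactive an electrophile should give a transition state with O7-C6 longer than a normal single bond. It expected the proton to have begun to move, with O7-H7 stretched beyond its normal length and the proton not fully handed over to O2.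

Now the height of the climb. Behind the structures and energies stands OrbMol v2, which is a neural network potential. The potential mimics ωB97M-V/def2-TZVPD. Each electronic energy holds a correction from a small network trained on similar steps at the potential's target DFT level. The scale is gas-phase electronic energy, from the path's first minimum; at the start of the path the molecules form one complex. The computation gives a 10.0 kcal/mol barrier. The blind forecast of 12.0 kcal/mol for the barrier lies 2.0 kcal/mol over the calculated value. Next comes an energy change of -17.9 kcal/mol, from start to end of the path, with the products still together as one complex. The start is one located arrangement of the partners, in one conformer, which need not be the lowest.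

On to the new bond at the acetyl carbon. The optimised transition state has O7-C6 at 1.96 Å. The forecast of 1.75 Å for O7-C6 is 0.21 Å shorter than the calculated value. The product side has O7-C6 at 1.36 Å at the end of the path.

The proton's new partner and the leaving nitrogen are next. The saddle point shows H7-O2 at 1.05 Å at the transition state and C6-N3 at 1.50 Å at the saddle point. The reactant side has C6-N3 at 1.44 Å at the start of the path, and the product side has an H7-O2 distance of 0.99 Å in the path's last minimum. Wiberg bond orders are those of GFN2-xTB. The saddle point carries O7-C6 with a bond order of 0.35 at the saddle point, H7-O2 with a bond order of 0.67 and C6-N3 with a bond order of 0.84.

That leaves the hydroxyl group. Its bond to the proton appears in the computed saddle point as O7-H7 with a bond order of 0.16. The reactant side has an O7-H7 length of 0.99 Å at the path's reactant end, and the transition state has an O7-H7 distance of 1.48 Å at the saddle point. The forecast of 1.15 Å for O7-H7 is 0.33 Å shorter than the calculated value. Zero-point energy is left out of the electronic energies, while a hydrogen moves in this step. The drawing leaves out a hydrogen bond from the former H7 to a carbonyl oxygen (three bonds from O7), present at the end. The path ends with the imidazole off the carbon, and a shallow adduct in between cannot be ruled out at the reference level.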